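The forecaster could see the drawn structures of this step and the bonds that change; it could see no number of the calculation. The step as drawn is `C[C:3]1([CH:8](O)O)O[CH2:9]1>>C[CH:3]1O[CH2:9][C:8]1(O)O`. In the reactant, C3 carries a methyl group and belongs to a three-membered ring with the ring oxygen and C9. C3 also bears C8, which holds two hydroxyl groups and H8. In the product, C8 has entered the ring, which now counts four atoms: C3, the ring oxygen, C9 and C8. C3-C9 breaks and C8-C9 forms, so C9 changes its carbon partner. C8-H8 breaks and C3-H8 forms, so H8 crosses from C8 to C3 in the opposite sense.

From these structures the forecaster pictured two groups moving past each other at once across one bond. It reasoned that such a double shift would demand a great deal of simultaneous bond reorganization. The forecaster expected the oxygen lone pairs on C8 to soften the electron deficiency left as H8 departs. It judged that this aid would offset only part of that demand. The forecaster expected the hydrogen to sit roughly midway on its way to C3. It reasoned that carbon-carbon bond formation would lag behind the hydrogen transfer, so the forming C8-C9 bond should still be long. The forecaster judged that the step would not be strongly exothermic, and mistakenly took this as a reason why the transition state should not be pushed late; by the Hammond postulate, strong exothermicity pushes a transition state early, not late. It expected a central transition state.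

How high is the climb? The level is B3LYP-D3(BJ)/def2-SVP in the gas phase and the energies are given in electronic energy, unless something else is named; a barrier is counted from the minimum at the reactant end of the path. For this step the calculation gives a barrier of 96.1 kcal/mol in electronic energy above the minimum at the reactant end of the path at B3LYP-D3(BJ)/def2-SVP in the gas phase. The blind forecast of 48.0 kcal/mol for the barrier in electronic energy above the minimum at the reactant end of the path at B3LYP-D3(BJ)/def2-SVP in the gas phase lies 48.1 kcal/mol under the calculated value. The step as a whole comes with a -0.8 kcal/mol reaction energy in electronic energy between the minima at the two ends of the path at B3LYP-D3(BJ)/def2-SVP in the gas phase.

The discussion can now turn to the geometry of the saddle point. The transition state carries a single imaginary frequency of 1158i cm-1. Which bonds stretch in that motion? C3-H8 makes up 55% of the stretching of the four forming and breaking bonds in the imaginary mode, and C8-H8 makes up 34% of the stretching of the four forming and breaking bonds in the imaginary mode. C3-C9 makes up 12% of the stretching of the four forming and breaking bonds in the imaginary mode, and C8-C9 makes up 0% of the stretching of the four forming and breaking bonds in the imaginary mode.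

For the hydrogen arriving at C3, the optimised structure has C3-H8 at 1.46 Å at the transition state, set beside C3-H8 at 1.11 Å at the product end of the path. The blind forecast of 1.40 Å for C3-H8 at the transition state is 0.06 Å shorter than the calculated value and counts as a hit. At the closure of the new ring, the computed geometry shows C8-C9 at 2.73 Å, set beside C8-C9 at 1.55 Å at the product end of the path. The blind forecast of 2.05 Å for C8-C9 at the transition state is 0.68 Å shorter than the calculated value. The bond that gives up the hydrogen starts with C8-H8 at 1.11 Å at the reactant end of the path and reaches C8-H8 at 1.69 Å at the transition state. The ring bond that breaks starts with C3-C9 at 1.47 Å at the reactant end of the path and reaches C3-C9 at 2.00 Å at the transition state.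

Lengths alone leave open how the electrons are distributed, and two further measures address that. By bond order is meant the Wiberg bond order in the IAO basis, by charge the IAO charge. The migrating hydrogen has 0.09 e on H8 at the reactant end of the path and -0.06 e on H8 at the transition state. The migrating ring carbon has -0.07 e on C9 at the reactant end of the path and -0.46 e on C9 at the transition state. The two carbons of the original skeleton complete the account: first 0.29 e on C8 at the reactant end of the path and 0.52 e on C8 at the transition state, then 0.20 e on C3 at the reactant end of the path and 0.21 e on C3 at the transition state.

Among the forming bonds, the bond order of C8-C9 at the transition state, 0.02, is smaller than that of C3-H8, 0.38. Among the breaking bonds, the bond order of C8-H8 at the transition state, 0.23, is smaller than that of C3-C9, 0.29. The path runs in one stage. The remaining question is how far each bond has come at the saddle point. C8-H8 has made 75% of its change in bond order at the transition state, and C3-C9 has made 71% of its change in bond order. C3-H8 has made 41% of its change in bond order, and C8-C9 has made 1% of its change in bond order. On average the four forming and breaking bonds stand at 47% of their change in bond order. The blind forecast that the transition state would be central holds: this is a central transition state.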